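The forecaster saw the drawn structures, the bonds that change, and the level and medium of the calculation. It saw no energy, no distance and no bond order. The reactant is `C[C@H:5]([NH2:6])[C@@:3](C)(N)[CH:8]=O`, and it ends as two molecules, `C/C=C(/C)N` and `NC=O`.

What must happen can be read from the drawing. N6 sits on C5, C5 is joined to C3, and C3 carries the aldehyde carbon C8. The bond N6-C8 forms. The bond C3-C8 breaks, and C5-N6 breaks as well. C3-C5 rises to a double bond. The reacting atoms C5, N6, C8 and C3 close a ring of four atoms at the transition state.

How high did the forecaster put the barrier? The forecaster reasoned that a ring this small would line its orbitals up poorly. It reasoned that the breaking bonds would have to stretch before the new bond paid anything back. Against that cost, the forecaster thought the nitrogen a good nucleophile toward C8. The second amino group on C3 was expected to steady positive character there as the aldehyde carbon left. The methyl groups were expected to help the new alkene, and the products were thought to be stable. The forecaster concluded that the cost would stay high all the same.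

What geometry did it picture? C5-N6 should be stretched well beyond its starting length, and N6-C8 should be only partly made. The forecaster judged making and breaking to be equally advanced, and it expected the step to release only some energy. The forecaster concluded from this that the transition state would be central.

Now the calculation, beginning with the new bond. The optimised saddle point has an N6-C8 distance of 1.54 Å at the transition state, against an N6-C8 distance of 1.35 Å at the product end of the path. The blind forecast of 1.70 Å for N6-C8 at the transition state came out 0.16 Å too long.

The next question is the bond from which the nitrogen departs. It starts from a C5-N6 distance of 1.46 Å at the reactant end of the path and reaches a C5-N6 distance of 2.03 Å at the transition state. On this length, the forecast of 2.10 Å for C5-N6 came out 0.07 Å too long, which counts as a hit.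

How far have the bonds come? A word on the measures: the bond orders are of Wiberg's kind, in the IAO basis and the charges are IAO charges, at B3LYP-D3(BJ)/def2-SVP. By that count N6-C8 has made 65% of its change in bond order at the transition state, and C5-N6 has made 59% of its change in bond order. For the third bond, C3-C8 has made 38% of its change in bond order. On average the three forming and breaking bonds stand at 54% of their change in bond order. As to where the saddle point lies along the path, the blind forecast that the transition state would be central holds: the transition state is central.

What remains is the height of the climb. The convention comes in here: barriers are counted from the minimum at the reactant end of the path; unless something else is named they are given in electronic energy, in the gas phase, at M06-2X/def2-TZVP//B3LYP-D3(BJ)/def2-SVP. The calculation finds a barrier in electronic energy above the minimum at the reactant end of the path at M06-2X/def2-TZVP//B3LYP-D3(BJ)/def2-SVP in the gas phase that comes to 60.1 kcal/mol. The blind forecast of 52.0 kcal/mol for the barrier in electronic energy above the minimum at the reactant end of the path at M06-2X/def2-TZVP//B3LYP-D3(BJ)/def2-SVP in the gas phase came out 8.1 kcal/mol too low.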